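Let us read the board first. Here is the ethyl member as drawn, `CC[C:1]1=[CH:5][CH:4]=[CH:3]C1.CCC[CH:9]=[O:2]>>CCC[C@H:9]1[C@@H:3]2C[C@@:1](CC)([CH:5]=[CH:4]2)[O:2]1`, and the methoxy member differs only in its ring partner, `CO[C:1]1=[CH:5][CH:4]=[CH:3]C1` in place of `CC[C:1]1=[CH:5][CH:4]=[CH:3]C1`. The aldehyde `CCC[CH:9]=[O:2]` stays as it is in both. Two bonds form, C3-C9 and C1-O2, and these join the two ends of the diene to the aldehyde carbon C9 and the aldehyde oxygen O2. C9-O2, C1-C5 and C3-C4 drop to single bonds, and C4-C5 rises to a double bond. The one group that varies stands on C1, an atom that gains a bond.

What would we make of this with only the drawing in hand? The forecaster reasoned that methoxy would be a far stronger donor than ethyl. It expected the methoxy diene to be much more nucleophilic toward the aldehyde carbon. The forecaster argued that a lone pair on the methoxy oxygen would stabilise the developing bond at C1, and that ethyl could offer nothing of the kind. Both effects should point the same way. The forecaster concluded that the methoxy member would have the lower barrier, and it guessed a size for the gap.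

The level is ωB97M-V/def2-TZVP//B3LYP-D3(BJ)/def2-SVP in the gas phase, the energies are given in electronic energy and a barrier is counted from the separated molecules, unless something else is named. The blind forecast that the methoxy member would have the lower barrier holds: the barrier in electronic energy above the separated molecules at ωB97M-V/def2-TZVP//B3LYP-D3(BJ)/def2-SVP in the gas phase for the methoxy member, 15.2 kcal/mol, is lower than that for the ethyl member, 18.5 kcal/mol. On the size of the gap, the blind forecast of 4.0 kcal/mol for the gap by which the methoxy member would lie below the other, both barriers taken in electronic energy above the separated molecules at ωB97M-V/def2-TZVP//B3LYP-D3(BJ)/def2-SVP in the gas phase, came out 0.7 kcal/mol too large, which counts as a hit. In the calculation, the barrier in electronic energy above the separated molecules at ωB97M-V/def2-TZVP//B3LYP-D3(BJ)/def2-SVP in the gas phase of the methoxy member lies 3.3 kcal/mol below that of the ethyl member.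

Now we look at each member's transition state, where the reacting atoms form a ring of six atoms in an endo shape, with propyl as the reference group. We need one convention at this point: bond orders are Wiberg bond orders in the IAO basis, at B3LYP-D3(BJ)/def2-SVP. We take the bond at the varied carbon, C1-O2, and write down that the share of its change in bond order that C1-O2 has made at the transition state of the methoxy member, 26%, is smaller than that at the transition state of the ethyl member, 34%. Turning to C3-C9 and to the mean of the two forming bonds, the two members are about the same in the mean share of their change in bond order that the two forming bonds have made and the share of its change in bond order that C3-C9 has made, all at the transition state.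

Within each member we set the two forming bonds against each other: at the transition state of the ethyl member, C3-C9 is further along than C1-O2, and at the transition state of the methoxy member, C3-C9 is further along than C1-O2. How evenly do they change? The synchronicity at the transition state of the ethyl member, 0.77, is larger than that at the transition state of the methoxy member, 0.64. And where on the path do we stand? The transition state is central in both members.

At the end of the step, the reaction energy in electronic energy between the separate, relaxed molecules of the two sides at ωB97M-V/def2-TZVP//B3LYP-D3(BJ)/def2-SVP in the gas phase for the ethyl member, -13.2 kcal/mol, and that for the methoxy member, -12.7 kcal/mol, are about the same. The last line on the board repeats the barrier comparison at the method of the geometries: the barrier in electronic energy above the separated molecules at B3LYP-D3(BJ)/def2-SVP in the gas phase for the ethyl member, 15.5 kcal/mol, is higher than that for the methoxy member, 12.5 kcal/mol.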